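Question: for the reaction of `[H]/N=C\N` with `CCC(C)(O)O`, which bonds change, how far has each come at the saddle point, and how high is the barrier?

Read the drawn structures to begin with. In `C[CH2:8][C:2](C)(O)[OH:6]` the carbon C2 bears two hydroxyl groups, a methyl group and an ethyl group whose methylene carbon is C8. One of the hydroxyl groups is O6 with its hydrogen H6. In `[H]/[N:9]=[CH:7]\N` the carbon C7 is doubly bonded to N9 and carries an amino group and a hydrogen. The products are `C[C:2](=[O:6])O` and `C[CH2:8][CH:7](N)[NH2:9]`. Comparing the two sides, C7-C8 forms and N9-H6 forms, while C8-C2 breaks and H6-O6 breaks. C2-O6 rises to a double bond, and C7-N9 drops to a single bond. The six reacting atoms H6, O6, C2, C8, C7 and N9 close a ring at the transition state.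

The forecaster reasoned that an alkyl group should be a poor group to hand over, since a carbon-carbon bond was thought to be strong and directional. It therefore expected the barrier to be high. For the hydrogen, the forecaster argued that the oxygen turning into a carbonyl oxygen would give up H6 readily and that the nitrogen would be a good acceptor. It expected both bonds to H6 to be stretched at the saddle point, with H6 sitting closer to the oxygen than to the nitrogen. The forecaster concluded that H6-O6 would be further along than N9-H6.

The saddle point and the energies are the RGD1 data set's: electronic energies at B3LYP-D3/TZVP in the gas phase, each side as the set optimised it, each molecule on its own. The set assigned the saddle point to this reaction with a trained classifier and reports no path followed from it at a DFT level. Bond orders (Wiberg, IAO basis) and IAO charges are ours, at B3LYP-D3(BJ)/def2-SVP on the set's geometries.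

The optimised saddle point has 2.56 Å for C7-C8 and 1.04 Å for N9-H6 and 2.41 Å for C8-C2 and 1.65 Å for H6-O6 at the transition state. On the bond from nitrogen to hydrogen, the forecast of 1.32 Å for N9-H6 was 0.28 Å too long. The forecast of 1.22 Å for H6-O6 was 0.43 Å too short. How far has each bond come? For the two bonds to hydrogen, H6-O6 has made 85% of its change in bond order, and N9-H6 has made 81% of its change in bond order. Comparing these two bonds: the blind forecast that H6-O6 would be further along than N9-H6 at the transition state stays open: the calculation does not settle it. For the two bonds at C8, C8-C2 has made 67% of its change in bond order at the transition state, and C7-C8 has made 24% of its change in bond order. At the transition state, C7-C8 is less advanced than C8-C2, and H6-O6 is further along than C8-C2 at the transition state. As for where the saddle point lies between the two sides, this is a late transition state.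

Now the energies. The calculation finds a barrier above the separate reactants that comes to 47.6 kcal/mol. As to that height, the blind forecast of 48.0 kcal/mol for the barrier was 0.4 kcal/mol too high, which counts as a hit. The two sides differ by a reaction energy of -9.9 kcal/mol. The way back faces a 57.5 kcal/mol reverse barrier above the separate products. A second calculation, at the more reliable ωB97M-V/def2-TZVP//B3LYP-D3(BJ)/def2-SVP and with each molecule at its lowest located minimum, gives this step a forward barrier of 58.4 kcal/mol.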